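The reactant `C[C:9](=O)[C@@:7]1(C)[CH:2]=[CH:1][C:3](OC(C)C)=[CH:4]1` has a five-membered carbon ring with one ring carbon, C7, that carries no double bond. C7 bears a methyl group and the acetyl group, whose carbonyl carbon is C9. C7 is bonded in the ring to C4 and C2. C4 bears one hydrogen and is doubly bonded to C3, and C3 carries the isopropoxy group. The reaction as drawn is `CC(C)O[C:3]1=[CH:4][C@@:7](C)([C:9](C)=O)[CH:2]=[CH:1]1>>CC(C)O[C:3]1=[CH:1][CH:2]=[C:7](C)[C@@H:4]1[C:9](C)=O`. In the product `C[C:9](=O)[C@H:4]1[C:7](C)=[CH:2][CH:1]=[C:3]1OC(C)C`, C4 bears the acetyl group and one hydrogen, C7 keeps its methyl group and is doubly bonded to C2, and C3 is doubly bonded to C1. C9-C4 forms and C9-C7 breaks.

The step drawn here, read from left to right, is a [1,5]-sigmatropic shift of an acyl group around a cyclopentadiene ring.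

The forecaster reasoned that an acyl group should migrate well because its carbonyl carbon is electrophilic. It argued that the isopropoxy group on C3 would make C4 a nucleophilic receiver for C9. These two features should give a barrier clearly below that of a bare carbon shift. The forecaster pictured C9 bridging C7 and C4 in a cyclic transition state. It concluded that bond formation and bond breaking would run in concert with neither one ahead. The forecaster expected a mildly downhill step and a symmetric-looking bridged geometry. From these it inferred that the transition state should lie roughly midway. One transition state and one continuous motion would make a single stage.

Two conventions apply to the numbers that come next. By bond order is meant the Wiberg bond order in the IAO basis, and energies are given in electronic energy at B3LYP-D3(BJ)/def2-SVP in the gas phase, unless something else is named, and a barrier is counted from the minimum at the reactant end of the path.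

The atom to follow along the path is C9, with its bonds to C7 and C4. At 2% of the stretch of the path in which the bonds change the electronic energy at B3LYP-D3(BJ)/def2-SVP in the gas phase is 5.0 kcal/mol above the minimum at the reactant end of the path, with C9-C4 at 2.29 Å (bond order 0.07), C9-C7 at 1.58 Å (0.86).

Where does the transition state lie? The transition state comes at 58% of the stretch of the path in which the bonds change. As to its place on the path, the blind forecast that the transition state would be central holds: judged by how far the bond changes have come, the transition state is central.

How high is this saddle point? The calculation gives a barrier of 21.1 kcal/mol in electronic energy above the minimum at the reactant end of the path at B3LYP-D3(BJ)/def2-SVP in the gas phase. Beside it stands a barrier of 25.7 kcal/mol in electronic energy above the minimum at the reactant end of the path at ωB97M-V/def2-TZVP//B3LYP-D3(BJ)/def2-SVP in the gas phase. On the height, the blind forecast of 21.0 kcal/mol for the barrier in electronic energy above the minimum at the reactant end of the path at B3LYP-D3(BJ)/def2-SVP in the gas phase was 0.1 kcal/mol too low, which counts as a hit.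

Do C9-C4 and C9-C7 change together or one after the other? C9-C4 is half changed at 60% of the stretch of the path in which the bonds change, and C9-C7 is half changed at 57% of that stretch. The blind forecast that the two bonds would change together along the path is left without a verdict here.

Concerning the shape of the profile, the forecast that the path would run in one stage holds: the path runs in one stage.

On the far side of the saddle point, the bonds to read are again C9-C4 and C9-C7. At 76% of the stretch of the path in which the bonds change the electronic energy at B3LYP-D3(BJ)/def2-SVP in the gas phase is 12.4 kcal/mol above the minimum at the reactant end of the path, with C9-C4 at 1.69 Å (bond order 0.76), C9-C7 at 2.10 Å (0.16).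

The point at 76% of that stretch is not the path's end: its energy stands 18.8 kcal/mol above the minimum at the product end of the path. The whole step has a reaction energy in electronic energy between the minima at the two ends of the path at B3LYP-D3(BJ)/def2-SVP in the gas phase that comes to -6.4 kcal/mol.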